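What the forecaster could see was the pair of drawn structures, `C[Si](C)(C)C[C:5]([S:4][CH2:8][CH:6]=[CH2:1])=[CH2:9]` and `C[Si](C)(C)C[C:5](=[S:4])[CH2:9][CH2:1][CH:6]=[CH2:8]`, the list of bonds that change, and the statement that the six reacting atoms adopt a boat arrangement at the saddle point. What it could not see was any energy, any length or any bond order from the calculation. The drawn structures already fix the skeleton of the event. C9-C1 forms between the terminal vinyl carbon and the terminal allyl carbon, and S4-C8 breaks. C5-S4 rises to a double bond, C8-C6 rises to a double bond, C9-C5 drops to a single bond, and C6-C1 drops to a single bond. The trimethylsilylmethyl group stands on C5, an atom that belongs to neither the forming nor the breaking bond.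

From this the forecaster reasoned that a boat arrangement should cost several units of energy above a chair for the same substrate. It reasoned that the silyl-bearing group would act as a weakly donating alkyl group and should only slightly ease the climb. The forecaster thought that sulfur should make the shift easier than in the oxygen analogue, since the carbon-sulfur single bond was thought to be weak. For the geometry, the forecaster pictured a roughly synchronous saddle point. The breaking bond to sulfur was expected to be long there, since the forecaster judged that bonds to sulfur start out long. The forecaster assumed a moderately exothermic step with both bonds about midway in their change, and it reasoned that the position of the saddle point should follow from that.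

Geometry comes before energy in the calculation. The optimised saddle point has a single imaginary frequency of 374i cm-1, and the path runs in one stage. The new carbon-carbon contact appears as C9-C1 at 2.24 Å at the transition state, against C9-C1 at 1.55 Å at the product end of the path. The blind forecast of 2.25 Å for C9-C1 at the transition state came out 0.01 Å too long, which counts as a hit. For the sulfur-carbon bond the starting value is S4-C8 at 1.83 Å at the reactant end of the path, and at the top of the path the structure has S4-C8 at 2.43 Å at the transition state. On this second length, the forecast of 2.35 Å for S4-C8 came out 0.08 Å too short, which counts as a hit.

How far the two bonds have come is a matter of bond orders, and here the bond orders are of Wiberg's kind, in the IAO basis and the charges are IAO charges, at B3LYP-D3(BJ)/def2-SVP. The analysis assigns a bond order of 0.37 for C9-C1 at the transition state and a bond order of 0.41 for S4-C8. Expressed as progress, C9-C1 has made 38% of its change in bond order, while S4-C8 has made 59% of its change in bond order. By this measure the saddle point is less synchronous than the forecaster pictured, with the breaking bond ahead of the forming one. Across the pair, on average the two forming and breaking bonds stand at 48% of their change in bond order. As to where the saddle point lies along the path: the blind forecast that the transition state would be central holds: this is a central transition state.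

The energies remain, and for them the level is ωB97M-V/def2-TZVP//B3LYP-D3(BJ)/def2-SVP in the gas phase and the energies are given in electronic energy, unless something else is named; a barrier is counted from the minimum at the reactant end of the path. The two minima are connected by a reaction energy in electronic energy between the minima at the two ends of the path at ωB97M-V/def2-TZVP//B3LYP-D3(BJ)/def2-SVP in the gas phase that comes to -5.9 kcal/mol. The climb to the boat saddle point comes out as a barrier of 30.9 kcal/mol in electronic energy above the minimum at the reactant end of the path at ωB97M-V/def2-TZVP//B3LYP-D3(BJ)/def2-SVP in the gas phase. Concerning that height, the blind forecast of 30.0 kcal/mol for the barrier in electronic energy above the minimum at the reactant end of the path at ωB97M-V/def2-TZVP//B3LYP-D3(BJ)/def2-SVP in the gas phase came out 0.9 kcal/mol too low, which counts as a hit.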